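`C[C:1]#[N+:9][S-:4].C[C:7]1=[CH:8]CCCC1=O>>C[C:1]1=[N:9][S:4][C@:7]2(C)C(=O)CCC[C@H:8]12`

`[CH:1]#[N+:9][S-:4].C[C:7]1=[CH:8]CCCC1=O>>C[C@@:7]12C(=O)CCC[C@@H:8]1[CH:1]=[N:9][S:4]2`

Each of the two reactions drawn here, read from left to right, is a 1,3-dipolar cycloaddition of a nitrile sulfide to an alkene.

One swap separates the two drawings: the group on C1 is methyl in the methyl member and hydrogen in the hydrogen member. The rest of the two reactant pairs is identical. C1 is the carbon end of the nitrile sulfide. It is triple-bonded to N9, which carries the formal plus charge and is bonded to S4, which carries the formal minus charge. The alkene partner is the same molecule in both members: a six-membered ring ketone with a ring double bond, C7-C8. C7 bears a methyl group of its own, which stays unchanged between the members, and is bonded to the carbonyl carbon; C8 bears one hydrogen. Two bonds form, C1-C8 and S4-C7, and no bond breaks. C1-N9 is triple in the reactant and double in the product; C7-C8 drops to a single bond. Note for later: the varied group stands directly on a reacting atom, C1, where a new bond forms. Each product is bicyclic: a new five-membered ring of C1, N9, S4, C7 and C8 is fused to the cyclohexanone ring along C7-C8. The formal charges are gone, and C7 and C8 are stereocentres as drawn.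

The numbers compared are barriers at B3LYP-D3(BJ)/def2-SVP in the gas phase; the zero of both barriers is the separated molecules; one set of geometries, from B3LYP-D3(BJ)/def2-SVP, serves both kinds of energy, and the harmonic frequencies come from there too; a gap is called only where it is larger than 1.0 kcal/mol; a free energy here means 298.15 K and an ideal gas at 1 atm for every molecule; from two separated molecules a barrier in free energy also counts the free motion that is lost when the two move as one at the saddle point, which the electronic energy leaves out.

The methyl member's barrier stands at 3.1 kcal/mol and the hydrogen member's at 2.6 kcal/mol in electronic energy; with 0.5 kcal/mol between the two, the barriers are too close to call.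

In free energy, the methyl member has a barrier of 16.0 kcal/mol and the hydrogen member one of 14.9 kcal/mol; the gap is 1.1 kcal/mol, and the lower barrier is the hydrogen member's.

The methyl member's barrier moves by +12.9 kcal/mol from electronic energy to free energy, the hydrogen member's by +12.3 kcal/mol; the gap between the two, counted as the hydrogen member's barrier less the methyl member's, changes from -0.5 kcal/mol to -1.1 kcal/mol, by 0.6 kcal/mol.

Among 522 counted pairs that 364 reactions of the class form, by size, the median move is 13.0 kcal/mol for a barrier and 0.5 kcal/mol for a gap, and eight gaps of ten move by 1.0 kcal/mol or less; the order that is called in electronic energy, in 284 pairs, stands in free energy in 229, is turned round in 1 and is too close to call in 54; the count holds this pair too.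

As for a further pair of this class, the gap in free energy is estimated as the gap in electronic energy, plus or minus 1.0 kcal/mol in eight cases of ten; a single barrier is another matter: its median move, 13.0 kcal/mol, is at least twice the gap's, 0.5 kcal/mol; how true the harmonic treatment is lies outside these numbers.

Worked on this pair: a move of 0.6 kcal/mol, within the 1.0 kcal/mol that eight of ten keep; in electronic energy the two are too close to call; in free energy the hydrogen member has the lower barrier.

How often such an estimate holds was counted on some computed cases of the class; for further cases it may hold less often.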